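Look at what the forecaster had in front of it. It saw the two structures, the bonds that change, the level, the medium and what was asked. And what stayed hidden from it? Every number of the calculation: no energy, no length, no bond order. You start from the same drawing, so here is the reaction: `C[C:1]#[N:3].C#[C:9][C:8](=O)O>>C#[C:9]/[C:1](C)=[N:3]\[C:8](=O)O`. Read it with me. C1 carries the methyl group and is triply bonded to N3. C9 is the inner alkyne carbon, and C8 is the carboxyl carbon joined to it. In the product C1-C9 forms, N3-C8 forms and C8-C9 breaks, while C1-N3 is drawn as a double bond. Two bonds form and one breaks, and the cyano group ends up between C8 and C9. Partner A is `C#[C:9][C:8](=O)O`, which bears C8 and C9, and partner B is `C[C:1]#[N:3]`, which bears C1 and N3.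

How would you reason from that drawing alone? The forecaster reasoned that N3 would be the nucleophilic end and C8 the electrophilic end. It expected the nitrogen lone pair to add partly to the carboxyl carbon. The forecaster reasoned that C1 would be a poor acceptor until N3 had pyramidalised C8. That should leave C1-C9 still long at the transition state, while N3-C8 should already be short. The forecaster judged that one bond nearly made and one still largely unmade would mean a central transition state. And the height of the climb? The forecaster reasoned that no catalyst and no polar medium would stabilise the developing charge separation. A small four-membered ring should add to the barrier as well. It guessed one figure for the barrier and one length for each new bond.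

Now let us go through the results. In the calculation, the path runs in one stage. What does the climb cost? Unless something else is named, an energy here is an electronic energy at ωB97M-V/def2-TZVP on geometries from B3LYP-D3(BJ)/def2-SVP in the gas phase, and a barrier is counted from the complex of the two partners. One figure is a 76.5 kcal/mol barrier in electronic energy above the separated molecules at B3LYP-D3(BJ)/def2-SVP in the gas phase. Next comes a 90.9 kcal/mol barrier in electronic energy above the complex of the two partners at ωB97M-V/def2-TZVP//B3LYP-D3(BJ)/def2-SVP in the gas phase. The blind forecast of 56.0 kcal/mol for the barrier in electronic energy above the complex of the two partners at ωB97M-V/def2-TZVP//B3LYP-D3(BJ)/def2-SVP in the gas phase came out 34.9 kcal/mol too low. And the two ends of the path? The step closes with a reaction energy in electronic energy between the minima at the two ends of the path at ωB97M-V/def2-TZVP//B3LYP-D3(BJ)/def2-SVP in the gas phase that comes to -2.5 kcal/mol.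

What about the orbitals of the two molecules you started from? Partner A brings the HOMO of partner A at -8.0 eV at B3LYP-D3(BJ)/def2-SVP and the LUMO of partner A at -1.5 eV at B3LYP-D3(BJ)/def2-SVP. Partner B brings the HOMO of partner B at -9.0 eV at B3LYP-D3(BJ)/def2-SVP and the LUMO of partner B at 0.8 eV at B3LYP-D3(BJ)/def2-SVP. Pair them across and you find that the gap from the HOMO of partner A to the LUMO of partner B at B3LYP-D3(BJ)/def2-SVP, 8.8 eV, is larger than the gap from the HOMO of partner B to the LUMO of partner A at B3LYP-D3(BJ)/def2-SVP, 7.5 eV. Then ask what the shape of the saddle point costs each molecule. Here the electronic distortion energy of partner A at B3LYP-D3(BJ)/def2-SVP in the gas phase, 38.4 kcal/mol, is larger than that of partner B, 15.3 kcal/mol. Set beside these costs, the calculation has an electronic interaction energy of 22.9 kcal/mol between the two distorted partners at the transition state at B3LYP-D3(BJ)/def2-SVP in the gas phase.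

Now walk around the ring of four atoms, C1, N3, C8 and C9, at the saddle point. Start with the new bond at C9. The optimised structure has C1-C9 measuring 1.79 Å at the transition state. The forecast of 2.05 Å for C1-C9 came out 0.26 Å too long. The path ends with C1-C9 measuring 1.44 Å at the product end of the path. Move on to the new bond at N3, where the saddle point holds N3-C8 measuring 1.72 Å at the transition state. The forecast of 1.70 Å for N3-C8 came out 0.02 Å too short, which counts as a hit. Its end point is N3-C8 measuring 1.39 Å at the product end of the path. And the bond that breaks? The path starts with C8-C9 measuring 1.46 Å at the reactant end of the path and reaches C8-C9 measuring 1.70 Å at the transition state.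

Lengths are one view, and electrons give you another. Bond orders are Wiberg bond orders in the IAO basis, at B3LYP-D3(BJ)/def2-SVP. For the two new bonds, the bond order of C1-C9 at the transition state, 0.51, and that of N3-C8, 0.55, are about the same. The remaining two bonds of the ring stand at a bond order of 0.62 for C8-C9 at the transition state and a bond order of 2.15 for C1-N3. What do those values mean as progress? C1-C9 stands at 47% of its change in bond order, N3-C8 stands at 52% of its change in bond order and C8-C9 stands at 39% of its change in bond order. The three forming and breaking bonds have made 46% of their change in bond order on average. Which atoms move as the molecule crosses the saddle point? The structure carries a single imaginary frequency of 1006i cm-1. C1-C9 makes up 38% of the stretching of the three forming and breaking bonds in the imaginary mode, N3-C8 makes up 33% of the stretching of the three forming and breaking bonds in the imaginary mode and C8-C9 makes up 28% of the stretching of the three forming and breaking bonds in the imaginary mode. That leaves one question, the look of the transition state as a whole. The blind forecast that the transition state would be central holds: this is a central transition state.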